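I see what the forecaster saw, only the drawing of `O=C1[NH:8][CH:5]=[N:2][CH2:6]1`. The forecaster thought of two hydrogens leaving a five-membered ring as one hydrogen molecule. I read the drawing for myself. C5 carries H5. C6 carries H6. N2 sits between these two carbons. N8 is the other neighbour of C5.

I write down what must happen. C5-H5 breaks. C6-H6 breaks. H6-H5 forms. The products as drawn are `[H][H]` and `[O-]C1=[CH:6][N:2]=[C:5]=[NH+:8]1`. The reacting atoms are H5, C5, N2, C6 and H6, so they close a ring of five atoms at the saddle point.

Now the forecaster's argument, step by step. The forecaster reasoned that a hydrogen molecule made from two carbon-hydrogen bonds would demand a tight arrangement. It reasoned that both hydrogens would have to be almost detached while the distance between them was already short. The forecaster judged the ring product to be very high in energy against the neutral reactant. From that it inferred that the transition state should look like the product, so it expected a late one. It therefore expected C5-H5 to be well stretched there. It expected H6-H5 to stand close to the distance in free hydrogen. The forecaster reasoned that both arguments should push the barrier very high.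

I commit to that picture and go to the geometry. I begin with the reference values. The calculation gives C5-H5 measuring 1.10 Å at the reactant end of the path and C6-H6 measuring 1.10 Å. For the finished hydrogen molecule it gives H6-H5 measuring 0.76 Å at the product end of the path. At the saddle point the calculation finds lengths of 1.11 Å for H6-H5 and 1.33 Å for C5-H5 and 1.59 Å for C6-H6 at the transition state. The two carbon-hydrogen bonds can be set side by side: C5-H5 at the transition state, 1.33 Å, is shorter than C6-H6, 1.59 Å.

Lengths are one measure. I want a second one, and I fix its meaning: by bond order is meant the Wiberg bond order in the IAO basis, by charge the IAO charge, at B3LYP-D3(BJ)/def2-SVP. On that scale, C6-H6 has covered 60% of the way to its product bond order at the transition state. For the other breaking bond, C5-H5 has covered 41% of the way to its product bond order. For the new bond, H6-H5 has covered 33% of the way to its product bond order. The calculation also says that on average the three forming and breaking bonds stand at 45% of their change in bond order. As for the course of the path, along the path the bonds change in one stage.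

The ring skeleton takes part as well. At the saddle point the calculation gives a bond order of 1.45 for N2-C5 at the transition state and a bond order of 1.39 for C6-N2. On the N8 side it gives a bond order of 1.30 for C5-N8.

What about the hydrogens themselves? The calculation puts 0.15 e on H5 at the reactant end of the path and 0.17 e on H6. At the saddle point it puts 0.05 e on H5 at the transition state and 0.00 e on H6.

Now I need energies, and a convention for them: unless something else is named, an energy here is an electronic energy at ωB97M-V/def2-TZVP on geometries from B3LYP-D3(BJ)/def2-SVP in the gas phase, and a barrier is counted from the minimum at the reactant end of the path. How high is the climb? The calculation gives a barrier of 130.0 kcal/mol in electronic energy above the minimum at the reactant end of the path at ωB97M-V/def2-TZVP//B3LYP-D3(BJ)/def2-SVP in the gas phase. How do the two ends compare? The calculation gives a reaction energy of 88.9 kcal/mol in electronic energy between the minima at the two ends of the path at ωB97M-V/def2-TZVP//B3LYP-D3(BJ)/def2-SVP in the gas phase.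

I go through the guesses one at a time. On the energy: the blind forecast of 95.0 kcal/mol for the barrier in electronic energy above the minimum at the reactant end of the path at ωB97M-V/def2-TZVP//B3LYP-D3(BJ)/def2-SVP in the gas phase came out 35.0 kcal/mol too low. On the look of the saddle point: the blind forecast that the transition state would be late does not hold: this is a central transition state. On the distance between the two hydrogens: the blind forecast of 0.95 Å for H6-H5 at the transition state came out 0.16 Å too short. On the bond at the amidine carbon: the forecast of 1.55 Å for C5-H5 came out 0.22 Å too long.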